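The furan `Br[c:7]1[cH:1][cH:3]o[cH:9]1` carries a bromine on C7, one of its two inner ring carbons; C1 is the other. The ring oxygen is flanked by C3 and C9. In the enone `[CH2:8]=[CH:4]C(=O)C(F)(F)F` the carbonyl group, which bears a trifluoromethyl group, sits on C4, and C8 is the methylene end.

Which bonds must change? C3-C4 forms and C9-C8 forms, giving the oxygen-bridged bicycle `O=C([C@H:4]1[CH2:8][C@H:9]2O[C@@H:3]1[CH:1]=[C:7]2Br)C(F)(F)F`. C1-C7 rises to a double bond, while C4-C8 drops to a single bond. The reacting atoms form a ring of six atoms at the transition state, which is exo with the enone s-cis.

How high would one place the climb from the structures alone? The forecaster reasoned that a furan is a reluctant diene, and it reasoned that this should push the barrier up. The forecaster thought that the trifluoromethyl ketone should make the alkene a strong acceptor and should speed the addition. The bromine was expected to disturb the diene only weakly. For the reaction energy, the forecaster argued that the gain from the two new single bonds should be offset by what the furan ring gives up.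

An energy needs its convention: barriers are counted from the separated molecules; unless something else is named they are given in electronic energy, in the gas phase, at ωB97M-V/def2-TZVP//B3LYP-D3(BJ)/def2-SVP. For this saddle point the calculation gives a barrier of 13.3 kcal/mol in electronic energy above the separated molecules at ωB97M-V/def2-TZVP//B3LYP-D3(BJ)/def2-SVP in the gas phase. The blind forecast of 17.5 kcal/mol for the barrier in electronic energy above the separated molecules at ωB97M-V/def2-TZVP//B3LYP-D3(BJ)/def2-SVP in the gas phase was 4.2 kcal/mol too high.

What of the product side? The cycloadduct lies at a reaction energy in electronic energy between the separate, relaxed molecules of the two sides at ωB97M-V/def2-TZVP//B3LYP-D3(BJ)/def2-SVP in the gas phase that comes to -16.5 kcal/mol. On this quantity, the blind forecast of -9.0 kcal/mol for the reaction energy in electronic energy between the separate, relaxed molecules of the two sides at ωB97M-V/def2-TZVP//B3LYP-D3(BJ)/def2-SVP in the gas phase was 7.5 kcal/mol too high.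

From where else can the climb be counted? The two partners form a complex on the way to the saddle point, and from there the same saddle point stands at a barrier of 19.0 kcal/mol in electronic energy above the complex of the two partners at ωB97M-V/def2-TZVP//B3LYP-D3(BJ)/def2-SVP in the gas phase.

What do other levels make of the same geometries? Side by side, keeping the structures of the saddle point and of the minima on both sides as B3LYP-D3(BJ)/def2-SVP gave them, the barrier in electronic energy above the separated molecules in the gas phase is 7.6 kcal/mol at B3LYP-D3(BJ)/def2-SVP, 7.0 kcal/mol at B3LYP-D3(BJ)/6-31G(d), 4.5 kcal/mol at PBE0-D3(BJ)/def2-SVP, 14.4 kcal/mol at ωB97X-D/def2-TZVP and 13.3 kcal/mol at ωB97M-V/def2-TZVP. Against the geometry's own level, going from B3LYP-D3(BJ)/def2-SVP to B3LYP-D3(BJ)/6-31G(d)//B3LYP-D3(BJ)/def2-SVP, in electronic energy in the gas phase, moves the barrier, counted from the separated molecules, by 0.6 kcal/mol, which counts as about the same. With the other hybrid functional, going from B3LYP-D3(BJ)/def2-SVP to PBE0-D3(BJ)/def2-SVP//B3LYP-D3(BJ)/def2-SVP, in electronic energy in the gas phase, lowers the barrier, counted from the separated molecules, by 3.1 kcal/mol. Finally, going from B3LYP-D3(BJ)/def2-SVP to ωB97X-D/def2-TZVP//B3LYP-D3(BJ)/def2-SVP, in electronic energy in the gas phase, raises the barrier, counted from the separated molecules, by 6.9 kcal/mol.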